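Two molecules, the azide `Clc1ccccc1[N:7]=[N+:3]=[N-:9]` and the alkene `N#C[C:2](C#N)=[CH2:4]`, can join in two ways, and this case turns on the difference between them. In the azide, N7 carries the chlorophenyl ring, N3 stands in the middle with the formal positive charge, and N9 is the terminal nitrogen with the formal negative charge. In the alkene, C2 carries both cyano groups and C4 is the methylene end. Either way the product is a five-membered ring of three nitrogens and two carbons, two new bonds close it, and C4-C2, drawn double in the alkene, drops to a single bond, as does N7-N3, drawn double in the azide.

What differs is which nitrogen meets which carbon. The substituted carbon at terminal nitrogen path is drawn as `Clc1ccccc1[N:7]=[N+:3]=[N-:9].N#C[C:2](C#N)=[CH2:4]>>N#C[C:2]1(C#N)[N:9]=[N:3][N:7](c2ccccc2Cl)[CH2:4]1`: here N7-C4 and N9-C2 form. The substituted carbon at substituted nitrogen path is drawn as `Clc1ccccc1[N:7]=[N+:3]=[N-:9].N#C[C:2](C#N)=[CH2:4]>>N#C[C:2]1(C#N)[N:7](c2ccccc2Cl)[N:3]=[N:9][CH2:4]1`: here N7-C2 and N9-C4 form. The two products are isomers. In `N#CC1(C#N)CN(c2ccccc2Cl)N=N1` the nitrogen with the aryl ring is bonded to the methylene carbon, whereas in `N#CC1(C#N)CN=NN1c1ccccc1Cl` that same nitrogen is bonded to the carbon with the two cyano groups.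

Several matters are open at this point. How long are the new bonds at each transition state, and how far have they come? How high is each barrier, and what separates the two? Within each path, which of the two new bonds has come further?

The optimised structure on the path that joins N7 to C4 has lengths of 1.91 Å for N7-C4 and 2.38 Å for N9-C2 at the transition state of the substituted carbon at terminal nitrogen path. How far have these bonds come? Here the bond orders are of Wiberg's kind, in the IAO basis, at B3LYP-D3(BJ)/def2-SVP, and the two forming bonds have made 37% of their change in bond order on average at the transition state of the substituted carbon at terminal nitrogen path.

The rival saddle point, with N7-C2 and N9-C4 as its new bonds, shows lengths of 2.32 Å for N7-C2 and 1.87 Å for N9-C4 at the transition state of the substituted carbon at substituted nitrogen path. On this path, the two forming bonds have made 38% of their change in bond order on average.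

How high do the two saddle points stand? What follows is electronic energy at ωB97M-V/def2-TZVP on geometries from B3LYP-D3(BJ)/def2-SVP in the gas phase, with each barrier counted from the separated molecules, wherever nothing else is named. In the calculation, from the substituted carbon at terminal nitrogen path to the substituted carbon at substituted nitrogen path the barrier in electronic energy above the separated molecules at ωB97M-V/def2-TZVP//B3LYP-D3(BJ)/def2-SVP in the gas phase goes up by 3.1 kcal/mol, from 11.9 kcal/mol to 15.0 kcal/mol. Between the two paths computed, the substituted carbon at terminal nitrogen path is favoured over the substituted carbon at substituted nitrogen path, of the paths computed. The levels tried divide on this verdict, and the level that carries it here is ωB97M-V/def2-TZVP.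

In what, then, do the two transition states differ? Their place along the path comes up for comparison, and the transition state is early in both paths. Next is the bond change made by each saddle point, set side by side: the mean share of their change in bond order that the two forming bonds have made at the transition state of the substituted carbon at terminal nitrogen path, 37%, and that at the transition state of the substituted carbon at substituted nitrogen path, 38%, are about the same.

How evenly do the two new bonds advance within each structure? The synchronicity at the transition state of the substituted carbon at terminal nitrogen path, 0.70, is larger than that at the transition state of the substituted carbon at substituted nitrogen path, 0.61. Which bond has come further on each path? At the transition state of the substituted carbon at terminal nitrogen path, N9-C2 is less advanced than N7-C4, and N9-C4 is further along than N7-C2 at the transition state of the substituted carbon at substituted nitrogen path.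

How do the two isomeric products compare in energy with the starting molecules? The reaction energy in electronic energy between the separate, relaxed molecules of the two sides at ωB97M-V/def2-TZVP//B3LYP-D3(BJ)/def2-SVP in the gas phase on the substituted carbon at terminal nitrogen path, -22.6 kcal/mol, and that on the substituted carbon at substituted nitrogen path, -22.0 kcal/mol, are about the same.

One question remains: what becomes of the two barriers at the level used for the geometries? The barrier in electronic energy above the separated molecules at B3LYP-D3(BJ)/def2-SVP in the gas phase on the substituted carbon at terminal nitrogen path, 8.6 kcal/mol, and that on the substituted carbon at substituted nitrogen path, 8.3 kcal/mol, are about the same.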